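The forecaster could see the drawn structures, the bonds that change, the level and the medium. It could see no energy, no length and no charge from the calculation.

The reaction as drawn is `C[N-:5][N+:3]#[C:1]C(F)(F)F.COB(OC)[CH:7]=[CH2:2]>>COB(OC)[C@@H:7]1[N:5](C)[N:3]=[C:1](C(F)(F)F)[CH2:2]1`.

As drawn, from left to right, this step is a 1,3-dipolar cycloaddition of a nitrile imine to an alkene.

Partner A is `C[N-:5][N+:3]#[C:1]C(F)(F)F`, which bears C1, N3 and N5, and partner B is `[CH2:2]=[CH:7]B(OC)OC`, which bears C2 and C7. C1 carries the trifluoromethyl group and N5 carries a methyl group. C7 carries the boron atom with its two methoxy groups, and C2 is the methylene end of the alkene. Two bonds form, C1-C2 and N5-C7, and the product holds a five-membered ring. C2-C7 drops to a single bond, and C1-N3 drops from a triple to a double bond.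

What could be foreseen from these drawings alone? The forecaster reasoned that the trifluoromethyl group would draw electron density from C1 and make that carbon the electrophilic end of the dipole. It expected the methylated N5 to carry the nucleophilic character. On the other partner, the forecaster mistakenly reasoned that the empty orbital on boron would pull density from C7 and leave the nucleophilic character on C2, whereas such a π acceptor in fact makes C2 the electrophilic end.

The forecaster concluded that two such differently polarised termini should give an uneven transition state. It expected C1-C2 to be the shorter forming bond there and N5-C7 the longer one. The forecaster judged the dipole reactive and the alkene unactivated but somewhat polarised. It thought that the trifluoromethyl group would lower the empty orbital of the dipole and ease the climb above the complex of the two partners. It expected both forming bonds to be long at the transition state, and it concluded that the transition state should be early.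

Is the way from the complex to the ring broken by an intermediate? The path runs in one stage.

How long are the forming bonds at the saddle point? The ring of the product gives the scale, with C1-C2 at 1.51 Å at the product end of the path and N5-C7 at 1.49 Å. The calculation places C1-C2 at 2.38 Å at the transition state. The forecast of 2.15 Å for C1-C2 is 0.23 Å shorter than the calculated value. The optimised structure has N5-C7 at 2.55 Å, and the forecast of 2.50 Å for N5-C7 is 0.05 Å shorter than the calculated value and counts as a hit.

How far has the bonding come at that point? Lengths leave this open, and a second measure is needed. By bond order is meant the Wiberg bond order in the IAO basis, by charge the IAO charge, at B3LYP-D3(BJ)/def2-SVP. The bond order of N5-C7 at the transition state, 0.13, is smaller than that of C1-C2, 0.22. In percentages of the whole path, C1-C2 stands at 20% of its change in bond order at the transition state, and N5-C7 stands at 12% of its change in bond order. Among the bonds of the two partners, the saddle point has a C1-N3 bond order of 2.01, a C2-C7 bond order of 1.72 and an N5-N3 bond order of 1.55. The two forming bonds have made 16% of their change in bond order on average, and the blind forecast that the transition state would be early holds: the transition state is early.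

Which way has charge moved by this point? Partner A has given up 0.05 e of charge at the transition state, and partner B has taken up 0.05 e of charge at the transition state. And which pair of frontier orbitals stands nearest? The gap from the HOMO of partner B to the LUMO of partner A at B3LYP-D3(BJ)/def2-SVP, 6.0 eV, is smaller than the gap from the HOMO of partner A to the LUMO of partner B at B3LYP-D3(BJ)/def2-SVP, 6.4 eV.

Energies come next. Energies are given in electronic energy at ωB97M-V/def2-TZVP//B3LYP-D3(BJ)/def2-SVP in the gas phase and a barrier is counted from the complex of the two partners, unless something else is named. From one end of the path to the other, the calculation records a reaction energy that comes to -69.3 kcal/mol in electronic energy between the minima at the two ends of the path at ωB97M-V/def2-TZVP//B3LYP-D3(BJ)/def2-SVP in the gas phase.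

What does the approach cost each partner, and what does it bring back? The electronic distortion energy of partner A at B3LYP-D3(BJ)/def2-SVP in the gas phase, 8.6 kcal/mol, is larger than that of partner B, 2.7 kcal/mol. Against this stands an electronic interaction energy of -15.3 kcal/mol between the two distorted partners at the transition state at B3LYP-D3(BJ)/def2-SVP in the gas phase.

How high, then, is the climb from the complex? The calculation arrives at a 5.9 kcal/mol barrier in electronic energy above the complex of the two partners at ωB97M-V/def2-TZVP//B3LYP-D3(BJ)/def2-SVP in the gas phase. The blind forecast of 12.0 kcal/mol for the barrier in electronic energy above the complex of the two partners at ωB97M-V/def2-TZVP//B3LYP-D3(BJ)/def2-SVP in the gas phase lies 6.1 kcal/mol over the calculated value.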